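`CC[C:8](=O)[O:1]/[C:3](C)=[N:7]/C`

N7-C8 has to be made and O1-C8 has to be broken in the step drawn as `CC[C:8](=O)[O:1]/[C:3](C)=[N:7]/C>>CC[C:8](=O)[N:7](C)[C:3](C)=[O:1]`. The step drawn here, read from left to right, is a Mumm rearrangement.

The reactant is an open chain with no ring as drawn, and no atom in it carries a formal charge. C8 is a carbonyl carbon: it bears an ethyl group and a doubly bonded oxygen that has no label, and its third bond runs to O1. O1 is a bridging oxygen, bonded to C8 on one side and to C3 on the other. C3 bears a methyl group and stands double-bonded to N7, and N7 bears a methyl group of its own. The molecule therefore holds one carbonyl group and one carbon-nitrogen double bond, with O1 and N7 both attached to C3. The acyl group built on C8 starts on O1, and N7 is the other neighbour of C3, so the group has to travel between two atoms attached to one carbon.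

In this step N7-C8 forms and O1-C8 breaks. In the same step C3-O1 rises to a double bond and C3-N7 drops to a single bond. No bond to hydrogen changes, and the ethyl and methyl groups stay on the atoms that bear them in the reactant. The product, an isomer of the reactant, is an imide: N7 now bears three carbon substituents, namely its methyl group, C3 and C8, and C3 now bears a carbonyl oxygen, O1.

Counted from the reactant at its lowest located minimum: electronic energies, gas phase, geometries from B3LYP-D3(BJ)/def2-SVP throughout. Between B3LYP-D3(BJ)/def2-SVP and B3LYP-D3(BJ)/def2-TZVP this step's barrier moves by -0.2 kcal/mol: from 18.3 kcal/mol to 18.1 kcal/mol. The class's own record, 110 steps computed alike: a median move of -0.1 kcal/mol, eight of ten from -0.6 kcal/mol to +0.5 kcal/mol: this step lies inside that span. The class's median move, -0.1 kcal/mol, is small: what counts on a next step of this class computed alike is the allowance: the barrier at B3LYP-D3(BJ)/def2-SVP with the median added came within 0.6 kcal/mol of the barrier at B3LYP-D3(BJ)/def2-TZVP in eight of ten or more of these steps. For this step the sum is 18.2 kcal/mol and the barrier at B3LYP-D3(BJ)/def2-TZVP 18.1 kcal/mol: 0.1 kcal/mol apart, within the allowance; with nothing added the two barriers lie 0.2 kcal/mol apart; this step is itself among the 110 steps counted.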